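What sits on the reacting atoms of `COc1cccc([CH2:9][CH2:8][S@@:3](C)=[O:2])c1>>COc1cccc([CH:9]=[CH2:8])c1.C[S:3][OH:2]`? C9 stands next to the benzene ring and carries two hydrogens, H9 among them. C8 is a methylene carbon that joins C9 to S3. S3 bears a methyl group and O2 besides C8, and it is a stereocentre as drawn.

The step drawn here, read from left to right, is a sulfoxide syn elimination.

What is the reactant as a whole? It is one neutral molecule, `COc1cccc(CC[S@@](C)=O)c1`: a benzene ring with two substituents meta to each other, a methoxy group and a two-carbon chain. The chain ends at the sulfur of the sulfoxide group. No bond of the ring or of the methoxy group changes, and no atom in any of the species carries a formal charge as drawn.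

Which atoms take part? Five named atoms do: C9, C8, S3, O2 and H9. The hydrogen comes from one end of the chain, and the oxygen that receives it stands at the other end, on sulfur.

Which bonds change? Two bonds break: H9-C9 and C8-S3. One bond forms: H9-O2. C9-C8 rises to a double bond, and S3-O2 drops to a single bond.

What comes out? Two molecules do. In the alkene `[CH2:8]=[CH:9]c1cccc(OC)c1`, C9 bears the ring and one hydrogen, C8 is a methylene end, and the new double bond joins them. In `C[S:3][OH:2]`, S3 bears the methyl group and O2, and O2 bears the former H9.

Geometries from B3LYP-D3(BJ)/def2-SVP; on them electronic energies in the gas phase, barriers from the reactant at its lowest located minimum. The barrier of this step: 25.0 kcal/mol at B3LYP-D3(BJ)/def2-SVP; 30.9 kcal/mol at B3LYP-D3(BJ)/def2-TZVP; the move, +5.9 kcal/mol. Eight of ten of the 60 steps of its class computed alike show a move between +5.7 kcal/mol and +7.4 kcal/mol, with a median of +6.5 kcal/mol: this step lies inside that span. Add the class's median to a barrier at B3LYP-D3(BJ)/def2-SVP: in eight of ten or more of these steps the sum lay within 0.9 kcal/mol of the barrier at B3LYP-D3(BJ)/def2-TZVP; on a next step of the class allow for as much. This step's own sum, 31.5 kcal/mol, misses its barrier at B3LYP-D3(BJ)/def2-TZVP by 0.6 kcal/mol: within the allowance; with nothing added the two barriers lie 5.9 kcal/mol apart; this step is one of the 60 steps counted.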